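Faced with `C/[N:7]=[C:3](\C(F)(F)F)[O:8][c:6]1cccc(F)c1>>C[N:7]([C:3](C(F)(F)F)=[O:8])[c:6]1cccc(F)c1`, the forecaster pictured the lone pair on N7 attacking C6 with the bond from C6 to O8 breaking in the same step. As drawn, from left to right, this step is a Chapman rearrangement.

Start with what the drawing itself gives. In the reactant C6, a ring carbon, is bonded to O8, and O8 is bonded to C3. N7 is joined to C3 by a double bond and carries the methyl group, while C3 also bears the trifluoromethyl group. The fluorine stands on the ring, meta to C6. In the product the ring sits on N7 and O8 is the carbonyl oxygen. So C6-N7 forms and C6-O8 breaks, O8-C3 rises to a double bond and C3-N7 drops to a single bond.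

The forecaster reasoned that C6 would bridge N7 and O8 at the transition state, with the ring carbon taking on some tetrahedral character. The forecaster expected the trifluoromethyl group on C3 to weaken N7 as a nucleophile and also to loosen the bond from C6 to O8, and it judged that these two effects would roughly cancel. The fluorine was thought to give only a weak inductive pull. The methyl group on N7 was thought to be electronically innocent. The forecaster judged that an aryl shift across such a bridge should be costly, and it reasoned that the gain of a true carbonyl would leave that cost standing.

For the shape of the transition state, the forecaster expected that same gain to pull it toward the reactant. It argued that the short span between N7 and O8 should force the incoming and departing bonds to similar lengths. The forecaster concluded that the transition state would be central. The forecaster expected C6-N7 to be slightly longer than C6-O8 there.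

How high is the climb? What follows is enthalpy at ωB97M-V/def2-TZVP on geometries from B3LYP-D3(BJ)/def2-SVP in the gas phase, with each barrier counted from the reactant at its lowest located minimum, wherever nothing else is named. Level after level on the same structures (the saddle point and the minima on both sides, from B3LYP-D3(BJ)/def2-SVP), the barrier in enthalpy above the reactant at its lowest located minimum in the gas phase reads 41.7 kcal/mol at B3LYP-D3(BJ)/def2-SVP, 41.1 kcal/mol at B3LYP-D3(BJ)/6-31G(d), 45.0 kcal/mol at M06-2X/6-311+G(d,p), 41.5 kcal/mol at ωB97X-D/6-311+G(d,p) and 41.3 kcal/mol at ωB97M-V/def2-TZVP. The blind forecast of 38.0 kcal/mol for the barrier in enthalpy above the reactant at its lowest located minimum at ωB97M-V/def2-TZVP//B3LYP-D3(BJ)/def2-SVP in the gas phase came out 3.3 kcal/mol too low. For the step from end to end the calculation has a reaction energy that comes to -20.4 kcal/mol between the reactant and the product, each at its lowest located minimum, in enthalpy at ωB97M-V/def2-TZVP//B3LYP-D3(BJ)/def2-SVP in the gas phase.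

How long are the two bonds at C6 at the top of the climb? On the oxygen side the optimised structures set C6-O8 measuring 1.39 Å at the reactant end of the path beside C6-O8 measuring 1.79 Å at the transition state. The forecast of 1.88 Å for C6-O8 came out 0.09 Å too long, which counts as a hit. On the nitrogen side the path has C6-N7 measuring 1.43 Å at the product end of the path, and next to it C6-N7 measuring 1.91 Å at the transition state. The forecast of 1.98 Å for C6-N7 came out 0.07 Å too long, which counts as a hit.

Lengths are one measure, and the electrons are another. By bond order is meant the Wiberg bond order in the IAO basis, by charge the IAO charge, at B3LYP-D3(BJ)/def2-SVP. The charges at C6, O8 and N7 come next. The oxygen goes from -0.30 e on O8 at the reactant end of the path to -0.38 e on O8 at the transition state. At the nitrogen the pair is -0.29 e on N7 at the reactant end of the path and -0.23 e on N7 at the transition state. At the ring carbon the pair is 0.21 e on C6 at the reactant end of the path and 0.24 e on C6 at the transition state.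

Around C3 the calculation has O8-C3 with a bond order of 1.31 and C3-N7 with a bond order of 1.58. The two bonds at the ring carbon stand at C6-N7 with a bond order of 0.47 and C6-O8 with a bond order of 0.51. C6-N7 has made 45% of its change in bond order, and C6-O8 has made 48% of its change in bond order. The two forming and breaking bonds have made 47% of their change in bond order on average. C6-O8 and C6-N7 are about equally far along at the transition state. As for the course of the migration, the path has a single stage. The blind forecast that the transition state would be central holds: this is a central transition state.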